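Six atoms make up the ring in which the bonds change at the saddle point, and the reaction as drawn shows where they come from: `CC(C)(C)[C:3](=[CH2:9])[CH2:6][O:1][C:5]#[N:4]>>CC(C)(C)[C:3]([CH2:9][N:4]=[C:5]=[O:1])=[CH2:6]`. The step drawn here, read from left to right, is a [3,3]-sigmatropic rearrangement of an allylic cyanate or thiocyanate to an isocyanate or isothiocyanate. Taken in turn around that ring at the saddle point, the reacting atoms are O1, C5, N4, C9, C3 and C6. The reactant, `[CH2:9]=[C:3]([CH2:6][O:1][C:5]#[N:4])C(C)(C)C`, is a branched open chain with one carbon-carbon double bond, between C3 and the terminal methylene C9. C3 also carries a tert-butyl group and, by a single bond, the methylene C6. C6 bears two hydrogens and O1. O1 is linked by a single bond to C5, the carbon of the cyano group, and a triple bond joins C5 to the terminal nitrogen N4. The tert-butyl group is the one substituent on the reacting atoms beyond hydrogen, and none of its carbons bears a label. One bond breaks and one forms. O1-C6 breaks, which takes the oxygen off the methylene carbon that held it. N4-C9 forms, which ties the nitrogen of the cyano group to the other methylene carbon. Four further bonds change in order along the chain. C5-O1 rises to a double bond, and N4-C5 drops to a double bond. C3-C9 drops to a single bond, and C6-C3 rises to a double bond. The product, `[CH2:6]=[C:3]([CH2:9][N:4]=[C:5]=[O:1])C(C)(C)C`, has an isocyanate group in place of the cyanate: C5 now holds double bonds to both N4 and O1, and N4 sits on C9. C6 is now the terminal methylene, and C3 still bears the tert-butyl group.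

Both barriers count from the reactant at its lowest located minimum, at B3LYP-D3(BJ)/def2-SVP in the gas phase, with geometries and harmonic frequencies of that level; in this class one molecule passes through the saddle point. Zero-point energy is what a molecule's vibrations keep at absolute zero; a barrier takes in its change from starting point to saddle point. A correction of -1.3 kcal/mol leads from 14.9 kcal/mol in electronic energy to 13.6 kcal/mol with zero-point energy. 168 reactions of the class are counted: their median correction is -0.9 kcal/mol, and four of five run from -1.4 kcal/mol to -0.6 kcal/mol. What to try on a further reaction of the class: take off 0.9 kcal/mol, allow a margin of 0.5 kcal/mol; at least four cases in five stayed inside that. Here: 14.9 kcal/mol less 0.9 kcal/mol leaves 14.0 kcal/mol, against 13.6 kcal/mol computed: 0.4 kcal/mol apart, inside the margin.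

How often such an estimate holds was counted on some computed cases of the class; for further cases it may hold less often.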